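Notes to self on the methyl shift with ring closure, `[H]/[N:5]=[C:6](\C)NC(C)(C)[C:2](=O)[CH3:4]>>CC1(C)N[C:6](C)([CH3:4])[NH:5][C:2]1=O`.

The forecaster thought of the step as two motions welded into one. The forecaster reasoned that attack of the imine nitrogen on the ketone carbon would be an ordinary addition if it stood alone. The coupled move of a saturated methyl group from one carbon to another was expected to be the costly part, since the forecaster pictured the migrating carbon as bound to two centres at once through a single orbital. It reasoned that the receiving carbon would become ready for the methyl only as the nitrogen gives up its double bond. The forecaster concluded that the barrier should be very high in the gas phase. For the geometry, the nitrogen addition was expected to be the easier motion, and the forecaster inferred that the new nitrogen-carbon contact should look like a stretched single bond. The old bond to the methyl group should by then be strongly elongated, in the forecaster's view. The forecaster judged that both motions would have gone a good way at the saddle point, and it reasoned that the transition state should therefore be late.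

What the drawings alone say, for bookkeeping. In `[H]/[N:5]=[C:6](\C)NC(C)(C)[C:2](=O)[CH3:4]` the methyl carbon C4 sits on the carbonyl carbon C2, and N5 is doubly bonded to C6. In `CC1(C)N[C:6](C)([CH3:4])[NH:5][C:2]1=O` N5 is bonded to C2, C4 is bonded to C6, and the ring as drawn has five members. C6-C4 forms, N5-C2 forms, C4-C2 breaks, and C6-N5 drops to a single bond. At the saddle point the reacting atoms C2, C4, C6 and N5 make a ring of four atoms.

Now the computed geometry, bond by bond. The optimised saddle point has an N5-C2 distance of 1.52 Å at the transition state, against an N5-C2 distance of 1.36 Å at the product end of the path. The blind forecast of 1.60 Å for N5-C2 at the transition state was 0.08 Å too long, which counts as a hit. The bond to the departing methyl starts from a C4-C2 distance of 1.51 Å at the reactant end of the path, and the saddle point shows a C4-C2 distance of 2.26 Å at the transition state. On this length, the forecast of 2.10 Å for C4-C2 was 0.16 Å too short. For the receiving side I note a C6-C4 distance of 2.42 Å. The saddle point carries a single imaginary frequency of 655i cm-1, and within that mode C4-C2 makes up 51% of the stretching of the three forming and breaking bonds in the imaginary mode.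

Next question: how high is the climb? Convention to remember: barriers are counted from the minimum at the reactant end of the path; unless something else is named they are given in electronic energy, in the gas phase, at ωB97M-V/def2-TZVP//B3LYP-D3(BJ)/def2-SVP. Other functionals as a cross-check give a 64.7 kcal/mol barrier in electronic energy above the minimum at the reactant end of the path at B3LYP-D3(BJ)/def2-SVP in the gas phase and a 69.3 kcal/mol barrier in electronic energy above the minimum at the reactant end of the path at M06-2X/def2-TZVP//B3LYP-D3(BJ)/def2-SVP in the gas phase. The reference value is a 67.2 kcal/mol barrier in electronic energy above the minimum at the reactant end of the path at ωB97M-V/def2-TZVP//B3LYP-D3(BJ)/def2-SVP in the gas phase. As for that height, the blind forecast of 55.0 kcal/mol for the barrier in electronic energy above the minimum at the reactant end of the path at ωB97M-V/def2-TZVP//B3LYP-D3(BJ)/def2-SVP in the gas phase was 12.2 kcal/mol too low. The whole step comes with a reaction energy of -15.3 kcal/mol in electronic energy between the minima at the two ends of the path at ωB97M-V/def2-TZVP//B3LYP-D3(BJ)/def2-SVP in the gas phase.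

Last question: where on the path does the saddle point sit? Definitions for this part: charges are IAO charges and bond orders are Wiberg bond orders in the IAO basis, at B3LYP-D3(BJ)/def2-SVP. Going through the bonds, N5-C2 stands at 67% of its change in bond order at the transition state, and C4-C2 stands at 67% of its change in bond order. For the new carbon-carbon contact, C6-C4 stands at 22% of its change in bond order. Averaged, the three forming and breaking bonds have made 52% of their change in bond order on average. Regarding the position, the blind forecast that the transition state would be late does not hold: this is a central transition state.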